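Two bonds have to be made in `COCc1ccc([C:3]#[N+:9][S-:4])cc1.Br[C:8]#[CH:1]>>COCc1ccc(-[c:3]2[n:9][s:4][cH:1][c:8]2Br)cc1`: C3-C8 forms between the carbon end of the nitrile sulfide and one carbon of the alkyne, and S4-C1 forms between the sulfur end of the nitrile sulfide and the other carbon of the alkyne. The drawing shows no bond that breaks outright. C3-N9 and C8-C1, each drawn triple in its reactant, are ring bonds in the product. In the nitrile sulfide, N9 carries a formal positive charge and stands between C3 and S4, and S4 carries a formal negative charge. C3 bears a benzene ring, and that ring carries a methoxymethyl group in the para position, its methylene joined to the ring and its oxygen to a methyl. The alkyne is bromoacetylene, terminal at C1, which carries a hydrogen, with the bromine on C8. The product has a new five-membered ring, an isothiazole. As ring atoms, C3 now bears the aryl group, C8 the bromine and C1 the hydrogen, and the formal charges on N9 and S4 are gone.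

For this reaction's class there is a card (the numbers of one class's reactions, counted together), made from 37 reactions that we computed ourselves; as drawn, each is a 1,3-dipolar cycloaddition of a nitrile sulfide to an alkyne; all of them pair a nitrile sulfide with a terminal alkyne; the card takes, of each reaction, the path that bonds the substituted carbon of the alkyne to the carbon end of the dipole. Electronic energies throughout, at ωB97M-V/def2-TZVP//B3LYP-D3(BJ)/def2-SVP in the gas phase; barriers are measured from the separated molecules. From 10.7 kcal/mol to 12.5 kcal/mol run the middle eight tenths of the card's barriers; the median of all is 11.8 kcal/mol. Tried on its own members, each left out in turn, the median of the others misses the calculated barrier by 0.6 kcal/mol on the mean; 100% of these estimates lie within two kcal/mol. Left out in its turn, this reaction is given 11.8 kcal/mol. 11.0 kcal/mol is the barrier from this reaction's own calculation. The range of eight in ten of the card's barriers has this one inside it. By 0.8 kcal/mol the estimate is too high: a miss larger than the card's mean error, 0.6 kcal/mol. At the saddle point, in eight of ten of the card's reactions C3-C8 measures between 2.38 Å and 2.40 Å; the card's estimate is 2.38 Å, the calculated length 2.38 Å; in eight of ten of the card's reactions S4-C1 measures between 2.66 Å and 2.68 Å; the card's estimate is 2.67 Å, the calculated length 2.66 Å.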